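`c1ccc(Oc2cccc[c:8]2[N+:5]#[C-:1])cc1`

Ring carbon C8 carries the isocyano group through N5, and C1 is the terminal carbon of that group. The ring position next to C8 bears a phenoxy group. The reaction as drawn is `c1ccc(Oc2cccc[c:8]2[N+:5]#[C-:1])cc1>>c1ccc(Oc2cccc[c:8]2[C:1]#[N:5])cc1`. The step drawn here, read from left to right, is a rearrangement of an isocyanide to a nitrile. The C8-N5 bond breaks and the C8-C1 bond forms.

What should such a shift cost? The forecaster pictured the cyanide unit migrating as a whole, with C8 bridging N5 and C1 in the transition state. The forecaster reasoned that the strength of the breaking bond and poor overlap in the bridged structure would set the barrier. The forecaster argued that the ring pi system and the phenoxy donor would ease the shift somewhat.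

Which way should the energy go overall? The forecaster expected the nitrile to be preferred over the isocyanide arrangement. The forecaster reasoned that the new C8-C1 bond would be stronger than the lost C8-N5 bond. Conjugation of the cyano group with the ring should add a small extra stabilization.

How high is the saddle point? Barriers are counted from the reactant at its lowest located minimum; unless something else is named they are given in electronic energy, in the gas phase, at ωB97M-V/def2-TZVP//B3LYP-D3(BJ)/def2-SVP. The calculation arrives at a barrier of 36.3 kcal/mol in electronic energy above the reactant at its lowest located minimum at ωB97M-V/def2-TZVP//B3LYP-D3(BJ)/def2-SVP in the gas phase. The blind forecast of 38.0 kcal/mol for the barrier in electronic energy above the reactant at its lowest located minimum at ωB97M-V/def2-TZVP//B3LYP-D3(BJ)/def2-SVP in the gas phase lies 1.7 kcal/mol over the calculated value and counts as a hit.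

What becomes of that height when the vibrations of the nuclei enter? Zero-point energy is the vibrational energy that a molecule keeps even at absolute zero. Adding it yields a barrier of 34.7 kcal/mol in electronic energy with zero-point energy above the reactant at its lowest located minimum at ωB97M-V/def2-TZVP//B3LYP-D3(BJ)/def2-SVP in the gas phase. The next kind along gives a barrier of 34.6 kcal/mol in enthalpy above the reactant at its lowest located minimum at ωB97M-V/def2-TZVP//B3LYP-D3(BJ)/def2-SVP in the gas phase. The kind after that has a barrier of 34.4 kcal/mol in free energy (harmonic, 1 atm) above the reactant at its lowest located minimum at ωB97M-V/def2-TZVP//B3LYP-D3(BJ)/def2-SVP in the gas phase. Replacing the treatment of the low modes yields a barrier of 34.6 kcal/mol in free energy (low modes after Grimme, 1 atm) above the reactant at its lowest located minimum at ωB97M-V/def2-TZVP//B3LYP-D3(BJ)/def2-SVP in the gas phase. Switching the standard state then gives a barrier of 34.6 kcal/mol in free energy (low modes after Grimme, 1 M) above the reactant at its lowest located minimum at ωB97M-V/def2-TZVP//B3LYP-D3(BJ)/def2-SVP in the gas phase, beside a barrier of 34.4 kcal/mol in free energy (harmonic, 1 M) above the reactant at its lowest located minimum at ωB97M-V/def2-TZVP//B3LYP-D3(BJ)/def2-SVP in the gas phase.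

Where does the count begin? Every barrier so far starts from the reactant at its lowest located minimum. The path has its own reactant end as a second starting point. From there the climb is a barrier of 36.3 kcal/mol in electronic energy above the minimum at the reactant end of the path at ωB97M-V/def2-TZVP//B3LYP-D3(BJ)/def2-SVP in the gas phase.

Where does the step lead? The path ends in a reaction energy of -20.8 kcal/mol in electronic energy between the minima at the two ends of the path at ωB97M-V/def2-TZVP//B3LYP-D3(BJ)/def2-SVP in the gas phase. Beside it stands a reaction energy of -20.4 kcal/mol in electronic energy between the minima at the two ends of the path at B3LYP-D3(BJ)/def2-SVP in the gas phase. The third figure is a reaction energy of -20.7 kcal/mol in electronic energy between the separate, relaxed molecules of the two sides at ωB97M-V/def2-TZVP//B3LYP-D3(BJ)/def2-SVP in the gas phase. The blind forecast of -23.0 kcal/mol for the reaction energy in electronic energy between the separate, relaxed molecules of the two sides at ωB97M-V/def2-TZVP//B3LYP-D3(BJ)/def2-SVP in the gas phase lies 2.3 kcal/mol under the calculated value.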